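Exam question: follow the step below along its path from the reactant end to the product end, and state how high its barrier stands and where its transition state lies.

At the reactant end of the path, the two partners stand as drawn on the left of this reaction: `N#CC[N:7]=[N+:2]=[N-:1].CN(C)[C:8]#[C:3]C>>CN(C)[c:8]1[n:1][n:2][n:7](CC#N)[c:3]1C`. The step drawn here, read from left to right, is a 1,3-dipolar cycloaddition of an azide to an alkyne.

The left-hand partner carries a chain of three nitrogen atoms, N7, N2 and N1, with a formal positive charge on N2 and a formal negative charge on N1. N7 bears a methylene group, and that methylene group carries the cyano group. The right-hand partner is built around the triple bond C3-C8: C3 bears a methyl group and C8 a dimethylamino group. The drawn product holds a five-membered ring made of three nitrogen and two carbon atoms. The methyl group and the dimethylamino group stay on the ring carbons, and the cyano group stays on its methylene arm.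

Reading the labels across the arrow, two bonds form, N7-C3 and N1-C8. The ring closes through these two bonds, which join the ends of the nitrogen chain to the two alkyne carbons. C8, with the dimethylamino group, ends up bonded to N1; C3, with the methyl group, ends up bonded to N7.

Two conventions are needed to follow the path. For the energies, unless something else is named, barriers are counted from the complex of the two partners and given in electronic energy, in the gas phase, at B3LYP-D3(BJ)/def2-SVP. For the bonds, by bond order is meant the Wiberg bond order in the IAO basis, by charge the IAO charge.

The atoms to look at are N7 and C3, and N1 and C8: the point at 2% of the stretch of the path in which the bonds change has an electronic energy at B3LYP-D3(BJ)/def2-SVP in the gas phase of 17.9 kcal/mol above the complex of the two partners, with 2.45 Å for N7-C3 (bond order 0.07), 2.58 Å for N1-C8 (0.07).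

How high does the energy stand at the top of the climb? The calculation gives a barrier of 24.3 kcal/mol at B3LYP-D3(BJ)/def2-SVP in the gas phase, in electronic energy, above the complex of the two partners. Beside it stands a barrier of 28.6 kcal/mol at ωB97M-V/def2-TZVP//B3LYP-D3(BJ)/def2-SVP in the gas phase, in electronic energy, above the complex of the two partners.

Where on the path does the transition state lie? 27% of the stretch of the path in which the bonds change lies before the transition state. How far have the two forming bonds come there? At the transition state the two forming bonds stand, on average, at 21% of their change in bond order; under 40% counts as early and over 60% as late, so it is early; the per cent of the stretch measures something else, the place on the way.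

Again the atoms to look at are N7 and C3, and N1 and C8: the point at 51% of the stretch of the path in which the bonds change has an electronic energy at B3LYP-D3(BJ)/def2-SVP in the gas phase of 14.9 kcal/mol above the complex of the two partners, with 1.94 Å for N7-C3 (bond order 0.60), 1.99 Å for N1-C8 (0.57). The point at 51% of that stretch is not the path's end: its energy stands 82.2 kcal/mol above the minimum at the product end of the path. The step comes out with a -67.3 kcal/mol reaction energy at B3LYP-D3(BJ)/def2-SVP in the gas phase, in electronic energy, between the minima at the two ends of the path.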